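The bonds to be made and broken in this step are read off the drawn reaction, `N/[N:2]=[CH:7]\[C:1](O)=[CH:4]\N>>N[N:2]1[CH:7]=[C:1](O)[C@@H:4]1N`. C4-N2 is the one bond to be made, none is broken, and C1-C4, C1-C7 and C7-N2 change in order. By its class are meant the steps of two public data sets, computed anew, that share its pattern of bonds formed, broken and changed in order between the same elements.

The reactant, `N/[N:2]=[CH:7]\[C:1](O)=[CH:4]\N`, is an open chain with N2 and C4 at its ends and C7 and C1 between them. N2 is doubly bonded to C7, C7 is singly bonded to C1, and C1 is doubly bonded to C4, so the two double bonds are joined through C1-C7. Each end of the chain carries an amino group: N2 bears one through a nitrogen-nitrogen bond, and C4 bears one beside its single hydrogen. C7 bears one hydrogen. C1 bears a hydroxyl group. The molecule is neutral, with no formal charge on any atom, and it contains no ring. The nitrogen-nitrogen bond at N2, the carbon-nitrogen bond to the amino group at C4 and the carbon-oxygen bond at C1 stand unchanged on both sides of the arrow.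

C4-N2 forms between the two ends of the chain. C1-C4 drops to a single bond, C7-N2 drops to a single bond, and C1-C7 rises to a double bond. At the saddle point the reacting atoms form a ring of four atoms.

The product, `N[C@H:4]1[C:1](O)=[CH:7][N:2]1N`, is a neutral ring of four atoms. N2 now bears two ring carbons and its amino group, and C4 is a saturated stereocentre bearing its amino group and hydrogen.

Barriers from the minimum at the reactant end of the path, in electronic energy, in the gas phase, on geometries optimised at B3LYP-D3(BJ)/def2-SVP. From B3LYP/def2-SVP to B3LYP-D3(BJ)/def2-SVP this step's barrier goes from 55.5 kcal/mol to 54.7 kcal/mol: by -0.8 kcal/mol. The 261 steps of its class computed alike show -0.1 kcal/mol in the median for that change, eight of ten between -0.7 kcal/mol and +0.4 kcal/mol: this step lies under the lower end of that span. The class's median move, -0.1 kcal/mol, is small: what counts on a next step of this class computed alike is the allowance: the barrier at B3LYP/def2-SVP with the median added came within 0.6 kcal/mol of the barrier at B3LYP-D3(BJ)/def2-SVP in eight of ten or more of these steps. On this step itself 55.5 kcal/mol with the median added gives 55.4 kcal/mol, 0.7 kcal/mol from the 54.7 kcal/mol at B3LYP-D3(BJ)/def2-SVP: outside that allowance; taken as it is, the barrier at B3LYP/def2-SVP misses that at B3LYP-D3(BJ)/def2-SVP by 0.8 kcal/mol; this step is one of the 261 steps counted.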